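Start with what the forecaster could see, and what not. It had the two structures, `[H]/[N:8]=[C:7](\C)[N:5]=[C:3](C)[CH3:6]` and `C[C-:3]=[N+:5]=[C:7](C)[NH:8][CH3:6]`, the list of bonds that change, the level and the medium. It had no number from the calculation. You can read the same things off the drawing yourself. The methyl carbon C6 sits on C3 in the reactant and on N8 in the product. C6-C3 breaks and C6-N8 forms. Between C3 and N8 stand N5 and C7. The product is drawn with a formal negative charge on C3 and a formal positive charge on N5.

How did the forecast run from there? The forecaster reasoned that a methyl group would be a poor bridge between two ends of a chain, since it should have just one sigma bond to share between them. The forecaster argued that cutting the methyl group away would leave C3 like a carbanion, and it reasoned that the charge-separated product should lie high in energy. From both points the forecaster concluded that the barrier should exceed that of ordinary pericyclic reactions. The forecaster inferred that the transition state should look like the product, and it thought that the transition state would therefore be late. For the geometry it expected the breaking bond to be strongly stretched. The forecaster thought the forming bond would be somewhat the shorter of the two, since a finished bond from carbon to nitrogen should be shorter than one between two carbons.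

Now to the calculation, geometry first. What does the methyl group start from? The optimised reactant has C6-C3 at 1.51 Å at the reactant end of the path. At the saddle point you find C6-C3 at 2.38 Å at the transition state. The forecast of 2.15 Å for C6-C3 came out 0.23 Å too short. And the new bond? There the saddle point shows C6-N8 at 1.99 Å, on the way to C6-N8 at 1.45 Å at the product end of the path. On this length, the blind forecast of 2.05 Å for C6-N8 at the transition state came out 0.06 Å too long, which counts as a hit.

How far have the two bonds come? A word on the measure: bond orders are Wiberg bond orders in the IAO basis and charges are IAO charges, at B3LYP-D3(BJ)/def2-SVP. In that measure C6-N8 stands at 49% of its change in bond order at the transition state, and C6-C3 stands at 60% of its change in bond order. Further, on average the two forming and breaking bonds stand at 54% of their change in bond order. Where on the path does that place the saddle point? The blind forecast that the transition state would be late does not hold: this is a central transition state.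

That leaves the height. You need the convention once: unless something else is named, an energy here is an electronic energy at ωB97M-V/def2-TZVP on geometries from B3LYP-D3(BJ)/def2-SVP in the gas phase, and a barrier is counted from the minimum at the reactant end of the path. The end of the path lies at a reaction energy in electronic energy between the minima at the two ends of the path at ωB97M-V/def2-TZVP//B3LYP-D3(BJ)/def2-SVP in the gas phase that comes to 46.0 kcal/mol. For the climb itself the calculation finds a 99.0 kcal/mol barrier in electronic energy above the minimum at the reactant end of the path at ωB97M-V/def2-TZVP//B3LYP-D3(BJ)/def2-SVP in the gas phase. Set against that figure, the blind forecast of 65.0 kcal/mol for the barrier in electronic energy above the minimum at the reactant end of the path at ωB97M-V/def2-TZVP//B3LYP-D3(BJ)/def2-SVP in the gas phase came out 34.0 kcal/mol too low.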